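Student: How high is the barrier when formaldehyde slips into the carbon-oxygen bond of this enol ether, and what does the transition state look like?

Let us begin with what the forecaster could see. It had the drawn structures, the list of bonds that change, and the question. It had no energy, no length and no bond order from any calculation. The reaction is `[O:5]=[CH2:4].C=[C:1](C)[O:2]N(C)C>>C=[C:1](C)[O:5][CH2:4][O:2]N(C)C`, and partner A is `[CH2:4]=[O:5]`, which bears C4 and O5, and partner B is `C=[C:1](C)[O:2]N(C)C`, which bears C1 and O2. Reading the drawing, C4-O2 forms, C1-O5 forms and C1-O2 breaks, while C4-O5 drops to a single bond. C1 keeps its double bond to the terminal methylene carbon and its methyl group on both sides of the arrow, and O2 keeps its dimethylamino group. The reacting atoms C1, O2, C4 and O5 make up a ring of four atoms at the transition state.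

From that ring the forecaster reasoned toward the barrier. It thought that an exchange of bonds among four centres would have poor orbital overlap and no helpful electron count, so it expected a costly climb. The forecaster judged that the substituents would ease this only somewhat. In the forecaster's view the nitrogen next to O2 should make that oxygen a good leaving group, though only weakly nucleophilic, but this premise is mistaken: a strongly basic aminoxide anion is a poor leaving group, and an adjacent nitrogen lone pair tends, if anything, to raise nucleophilicity. It reasoned that attack of O5 on C1 would not be the easy part. As to geometry, the forecaster argued that O2 could come close to the carbonyl carbon before its old bond to C1 was much stretched. It nevertheless expected both of these distances to be clearly stretched at the saddle point, and it expected the transition state as a whole to be central between the two ends.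

Now to the computed geometry, taking the new bond of O2 to begin with. The optimised saddle point has C4-O2 at 1.57 Å at the transition state, and the forecast of 1.88 Å for C4-O2 came out 0.31 Å too long. For scale, the same contact ends as C4-O2 at 1.39 Å at the product end of the path.

The old bond of O2 comes next. It starts as C1-O2 at 1.37 Å at the reactant end of the path and the saddle point shows C1-O2 at 1.78 Å at the transition state. On this distance, the forecast of 1.98 Å for C1-O2 came out 0.20 Å too long. The remaining new contact appears as C1-O5 at 1.95 Å.

How far has each bond come? A word on the measures is needed here: bond orders are Wiberg bond orders in the IAO basis and charges are IAO charges, at B3LYP-D3(BJ)/def2-SVP. By that count, C4-O2 has made 69% of its change in bond order at the transition state, and C1-O5 has made 34% of its change in bond order. For the breaking bond, C1-O2 has made 50% of its change in bond order. Over the set, on average the three forming and breaking bonds stand at 51% of their change in bond order. The blind forecast that the transition state would be central holds: this is a central transition state.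

What does it cost the two molecules to reach this shape? Before any energy, the convention: the level is ωB97M-V/def2-TZVP//B3LYP-D3(BJ)/def2-SVP in the gas phase and the energies are given in electronic energy, unless something else is named; a barrier is counted from the complex of the two partners. Bending each molecule into its saddle-point form has its own price, and the electronic distortion energy of partner A at B3LYP-D3(BJ)/def2-SVP in the gas phase, 16.8 kcal/mol, is smaller than that of partner B, 45.2 kcal/mol. Against these stands an electronic interaction energy of -4.5 kcal/mol between the two distorted partners at the transition state at B3LYP-D3(BJ)/def2-SVP in the gas phase. Beside these two terms the calculation finds a barrier of 57.6 kcal/mol in electronic energy above the separated molecules at B3LYP-D3(BJ)/def2-SVP in the gas phase. Between the two ends of the path there is a reaction energy in electronic energy between the minima at the two ends of the path at ωB97M-V/def2-TZVP//B3LYP-D3(BJ)/def2-SVP in the gas phase that comes to -13.3 kcal/mol.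

That leaves the number you asked for. The climb comes out as a barrier of 61.7 kcal/mol in electronic energy above the complex of the two partners at ωB97M-V/def2-TZVP//B3LYP-D3(BJ)/def2-SVP in the gas phase. Here the blind forecast of 38.0 kcal/mol for the barrier in electronic energy above the complex of the two partners at ωB97M-V/def2-TZVP//B3LYP-D3(BJ)/def2-SVP in the gas phase came out 23.7 kcal/mol too low.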